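The nitrone `CC(=O)/[CH:6]=[N+:2](/C)[O-:1]` carries an acetyl group on C6, the carbon of its carbon-nitrogen double bond, and a methyl group on N2; N2 bears a formal positive charge and O1, bonded to N2, a formal negative charge. Its partner, acrylamide `NC(=O)[CH:7]=[CH2:4]`, has a carbon-carbon double bond that runs from C4, a methylene end with no substituent, to C7, which bears the primary amide group. O1, N2 and C6 make up a three-atom reacting unit with O1 and C6 at its ends, and C4 and C7 are the two ends of the alkene. The reaction as drawn is `CC(=O)/[CH:6]=[N+:2](/C)[O-:1].NC(=O)[CH:7]=[CH2:4]>>CC(=O)[C@@H:6]1[N:2](C)[O:1][C@H:7](C(N)=O)[CH2:4]1`.

Setting the two sides against each other gives the bond changes. Two bonds form in the same step, each joining an end of one unit to an end of the other: C6-C4 and O1-C7. C6-N2 drops to a single bond. C4-C7 drops to a single bond. N2, the central atom of the three-atom unit, takes on no new bond to another heavy atom and stays attached to its methyl group. The acetyl and amide groups take no part in the bond changes as drawn: they stand on C6 and C7 on both sides of the arrow. The product holds a five-membered ring that runs O1, N2, C6, C4, C7 and back to O1, and it carries no formal charges. The methylene carbon C4 links the two ring carbons that bear the acetyl and amide groups, and the amide-bearing C7 is the ring carbon attached to oxygen. C6 and C7 are stereocentres in the product as drawn, each with one hydrogen. At the saddle point the reacting atoms form a ring of five atoms, and the arrangement is exo.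

No structure was relaxed in a solvent: each number there rests on single points at the gas-phase geometries and is set against the gas phase; energies are electronic, at B3LYP-D3(BJ)/def2-SVP, the barrier counted from the complex of the two partners; 0.5 kcal/mol or less counts as about the same. The calculation finds a barrier of 12.3 kcal/mol in the gas phase for this step. In the conductor-like model acetonitrile raises the barrier by 1.2 kcal/mol and toluene raises it by 0.7 kcal/mol. In SMD acetonitrile raises the barrier by 1.1 kcal/mol and toluene raises it by 0.7 kcal/mol. The conductor-like model and SMD lie within 0.5 kcal/mol of each other in the barrier, for each solvent. By charge is meant the IAO charge. The labelled atoms are O1 and N2 of the nitrone, the acetyl-bearing C6, the methylene carbon C4 and the amide-bearing C7; at them C6-C4 and O1-C7 form, C6-N2 drops to a single bond and C4-C7 drops to a single bond. At the transition state the labelled atoms bear 0.26 e less charge, signs aside, than at the reactant end of the path. In every 100 steps computed alike whose labelled atoms bear over 0.10 e less charge, signs aside, at the transition state, acetonitrile in the conductor-like model lowers the barrier in 31, raises it in 34 and leaves it about the same in 35: this step belongs to the 34 with the higher barrier; in SMD acetonitrile raises this step's barrier.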